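Start with the ring of the reacting atoms: at the saddle point of `C[C@@:8](c1ccc(O)cc1)([CH2:4][CH:6]=[CH2:9])[CH:7]=[CH2:1]>>C/[C:8](c1ccc(O)cc1)=[CH:7]\[CH2:1][CH2:9][CH:6]=[CH2:4]` they form a ring of six atoms, a chair, running C8, C7, C1, C9, C6, C4. Read the drawing with care. C8 carries four carbon substituents: a methyl group, the phenol ring, the vinyl arm through C7 and the allyl arm through C4. C9 and C1 are the two chain ends. C9-C1 forms. C4-C8 breaks. C6-C4 rises to a double bond, and C8-C7 rises to a double bond. C9-C6 drops to a single bond, and C7-C1 drops to a single bond. The step drawn here, read from left to right, is a Cope rearrangement.

A sceptic now wants to know where each number comes from. The saddle point and the minima on both sides were optimised at B3LYP-D3(BJ)/def2-SVP, and every other level is a single point on those geometries. How high is the barrier at the level of the geometry? What do the other two levels give? And how many kilocalories separate each of them from the geometry's own level?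

Energies are given in electronic energy at B3LYP-D3(BJ)/def2-SVP in the gas phase and a barrier is counted from the reactant at its lowest located minimum, unless something else is named. Here the step faces a 29.9 kcal/mol barrier in electronic energy above the reactant at its lowest located minimum at B3LYP-D3(BJ)/def2-SVP in the gas phase. What does a second level say? Its single point brings a 37.7 kcal/mol barrier in electronic energy above the reactant at its lowest located minimum at ωB97M-V/def2-TZVP//B3LYP-D3(BJ)/def2-SVP in the gas phase. A third level is still open, and its single point brings a 37.7 kcal/mol barrier in electronic energy above the reactant at its lowest located minimum at ωB97X-D/6-311+G(d,p)//B3LYP-D3(BJ)/def2-SVP in the gas phase.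

The barrier is one question, and the energy between the two ends of the path is another. What separates the product from the reactant at each level? The minima on both sides carry a reaction energy of -5.9 kcal/mol in electronic energy between the reactant and the product, each at its lowest located minimum at B3LYP-D3(BJ)/def2-SVP in the gas phase. The next single point brings a reaction energy of -3.3 kcal/mol in electronic energy between the reactant and the product, each at its lowest located minimum at ωB97M-V/def2-TZVP//B3LYP-D3(BJ)/def2-SVP in the gas phase. The remaining one brings a reaction energy of -4.1 kcal/mol in electronic energy between the reactant and the product, each at its lowest located minimum at ωB97X-D/6-311+G(d,p)//B3LYP-D3(BJ)/def2-SVP in the gas phase.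

The third question is still waiting: how many kilocalories stand between each single-point barrier and the barrier at the geometry's own level? Taking the levels in the same order, going from B3LYP-D3(BJ)/def2-SVP to ωB97M-V/def2-TZVP//B3LYP-D3(BJ)/def2-SVP, in electronic energy in the gas phase, raises the barrier, counted from the reactant at its lowest located minimum, by 7.8 kcal/mol. For the other single point, going from B3LYP-D3(BJ)/def2-SVP to ωB97X-D/6-311+G(d,p)//B3LYP-D3(BJ)/def2-SVP, in electronic energy in the gas phase, raises the barrier, counted from the reactant at its lowest located minimum, by 7.8 kcal/mol.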